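`C[S@@:6](=[O:8])[C:4](C)(CC#N)[CH3:9]`

Notes to self: one saddle point, several levels. C4 carries S6, a methyl group, a cyanomethyl arm and the methyl carbon C9, and H9 is one of the hydrogens on C9. S6 carries a methyl group and O8. So O8 sits on S6, H9 sits on C9, and S6 and C9 both hang on C4.

The step as drawn: `C[S@@:6](=[O:8])[C:4](C)(CC#N)[CH3:9]>>C[S:6][OH:8].C[C:4](CC#N)=[CH2:9]`. The step drawn here, read from left to right, is a sulfoxide syn elimination.

Reading the two sides: H9-C9 breaks, H9-O8 forms, and C4-S6 breaks. C4-C9 rises to a double bond, and S6-O8 drops to a single bond. One product holds S6 with its methyl group and O8, and O8 now carries the former H9. The other holds C4 and C9, with the cyanomethyl arm and the remaining methyl group on C4.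

The saddle point and the minima on both sides were optimised at B3LYP-D3(BJ)/def2-SVP. Every other level here is a single point on those geometries. What is open: how high is the barrier at each level? Where do the separated products stand against the reactant at each level? And how far does each single-point barrier sit from the barrier at the geometry's own level?

Convention for these notes: the level is B3LYP-D3(BJ)/def2-SVP in the gas phase, the energies are given in electronic energy and a barrier is counted from the reactant at its lowest located minimum, unless something else is named.

Start at the geometry's own level, where the calculation has a barrier of 22.3 kcal/mol above the reactant at its lowest located minimum, in electronic energy at B3LYP-D3(BJ)/def2-SVP in the gas phase. The first single point gives a barrier of 22.1 kcal/mol above the reactant at its lowest located minimum, in electronic energy at B3LYP/def2-SVP//B3LYP-D3(BJ)/def2-SVP in the gas phase. The second single point, with another functional and another basis set, gives a barrier of 31.1 kcal/mol above the reactant at its lowest located minimum, in electronic energy at PBE0-D3(BJ)/def2-TZVP//B3LYP-D3(BJ)/def2-SVP in the gas phase.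

Now the far end of the step, the two products against the reactant. The geometry's own level has a reaction energy of 13.4 kcal/mol between the separate, relaxed molecules of the two sides, in electronic energy at B3LYP-D3(BJ)/def2-SVP in the gas phase. For the first single point the entry is a reaction energy of 4.7 kcal/mol between the separate, relaxed molecules of the two sides, in electronic energy at B3LYP/def2-SVP//B3LYP-D3(BJ)/def2-SVP in the gas phase. For the second single point the entry is a reaction energy of 23.1 kcal/mol between the separate, relaxed molecules of the two sides, in electronic energy at PBE0-D3(BJ)/def2-TZVP//B3LYP-D3(BJ)/def2-SVP in the gas phase.

Back to the barrier, with the levels in the same order. For the first single point, set against B3LYP-D3(BJ)/def2-SVP, B3LYP/def2-SVP//B3LYP-D3(BJ)/def2-SVP moves the barrier, counted from the reactant at its lowest located minimum, by 0.2 kcal/mol: the two values count as about the same; both barriers are in electronic energy in the gas phase. For the second single point, set against B3LYP-D3(BJ)/def2-SVP, PBE0-D3(BJ)/def2-TZVP//B3LYP-D3(BJ)/def2-SVP raises the barrier, counted from the reactant at its lowest located minimum, by 8.8 kcal/mol; both barriers are in electronic energy in the gas phase.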